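`COC[N:3]=[N+:4]=[N-:1].CCC/[CH:5]=[CH:8]/C`

The azide carries a methoxymethyl group on N3, at one end of the nitrogen chain N3, N4, N1; the terminal nitrogen N1 carries no substituent. The alkene has a propyl group on C5 and a methyl group on C8, one hydrogen on each of these two carbons, and a trans double bond as drawn. With labels, the step reads `COC[N:3]=[N+:4]=[N-:1].CCC/[CH:5]=[CH:8]/C>>CCC[C@@H:5]1[N:1]=[N:4][N:3](COC)[C@H:8]1C`. In the product, N3 and its methoxymethyl group are bonded to C8, the carbon with the methyl group, and N1 is bonded to C5, the carbon with the propyl group. The new bonds N3-C8 and N1-C5 form, while N3-N4 and C8-C5 each drop to a single bond. The product holds a ring of five atoms: N1, N4, N3, C8 and C5. The step drawn here, read from left to right, is a 1,3-dipolar cycloaddition of an azide to an alkene.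

The saddle point and the minima on both sides were optimised at B3LYP-D3(BJ)/def2-SVP, and at the saddle point the reacting atoms form a ring of five atoms. Each further level discussed here is a single point on those structures. How high is the barrier at the level of the optimisation? What reaction energy belongs with it? And what do the other levels give for this same saddle point?

What follows is electronic energy at B3LYP-D3(BJ)/def2-SVP in the gas phase, with each barrier counted from the separated molecules, wherever nothing else is named. For the level of the optimisation, the calculation finds a 14.1 kcal/mol barrier at B3LYP-D3(BJ)/def2-SVP in the gas phase, in electronic energy, above the separated molecules. Alongside that barrier stands a -31.8 kcal/mol reaction energy at B3LYP-D3(BJ)/def2-SVP in the gas phase, in electronic energy, between the separate, relaxed molecules of the two sides.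

Three of the other levels share a basis set and differ in functional. The single points begin with a 17.5 kcal/mol barrier at PBE0-D3(BJ)/def2-TZVP//B3LYP-D3(BJ)/def2-SVP in the gas phase, in electronic energy, above the separated molecules. The reaction energy beside it is a -33.7 kcal/mol reaction energy at PBE0-D3(BJ)/def2-TZVP//B3LYP-D3(BJ)/def2-SVP in the gas phase, in electronic energy, between the separate, relaxed molecules of the two sides. Set against B3LYP-D3(BJ)/def2-SVP, PBE0-D3(BJ)/def2-TZVP//B3LYP-D3(BJ)/def2-SVP raises the barrier, counted from the separated molecules, by 3.4 kcal/mol; both barriers are in electronic energy in the gas phase.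

The next functional in this series brings a 20.3 kcal/mol barrier at ωB97M-V/def2-TZVP//B3LYP-D3(BJ)/def2-SVP in the gas phase, in electronic energy, above the separated molecules. For the two sides of the step, the same single points yield a -34.6 kcal/mol reaction energy at ωB97M-V/def2-TZVP//B3LYP-D3(BJ)/def2-SVP in the gas phase, in electronic energy, between the separate, relaxed molecules of the two sides. Set against B3LYP-D3(BJ)/def2-SVP, ωB97M-V/def2-TZVP//B3LYP-D3(BJ)/def2-SVP raises the barrier, counted from the separated molecules, by 6.2 kcal/mol; both barriers are in electronic energy in the gas phase.

The third functional of the series comes with a 22.1 kcal/mol barrier at ωB97X-D/def2-TZVP//B3LYP-D3(BJ)/def2-SVP in the gas phase, in electronic energy, above the separated molecules. Its counterpart for the two sides is a -32.0 kcal/mol reaction energy at ωB97X-D/def2-TZVP//B3LYP-D3(BJ)/def2-SVP in the gas phase, in electronic energy, between the separate, relaxed molecules of the two sides. Set against B3LYP-D3(BJ)/def2-SVP, ωB97X-D/def2-TZVP//B3LYP-D3(BJ)/def2-SVP raises the barrier, counted from the separated molecules, by 8.0 kcal/mol; both barriers are in electronic energy in the gas phase.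

What happens when that functional is kept and the basis set is exchanged? The single points with the other basis set yield a 19.2 kcal/mol barrier at ωB97X-D/6-311+G(d,p)//B3LYP-D3(BJ)/def2-SVP in the gas phase, in electronic energy, above the separated molecules. The two sides of the step stand at a -35.6 kcal/mol reaction energy at ωB97X-D/6-311+G(d,p)//B3LYP-D3(BJ)/def2-SVP in the gas phase, in electronic energy, between the separate, relaxed molecules of the two sides. Set against B3LYP-D3(BJ)/def2-SVP, ωB97X-D/6-311+G(d,p)//B3LYP-D3(BJ)/def2-SVP raises the barrier, counted from the separated molecules, by 5.1 kcal/mol; both barriers are in electronic energy in the gas phase.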